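Every bond in this molecule stays in place through the step, and the rings, the ether link and the sulfonyl group all come out as they went in. Look at the drawing: `CCS(=O)(=O)c1ccc(Oc2cc[c:1]([CH3:5])[c:3](-[c:10]3[c:6]([CH3:9])no[c:7]3[CH3:2])[cH:8]2)c(-c2cn(C)c(=O)c3cncn23)c1`

Start at the far end. A benzene ring carries an ethylsulfonyl group and, on neighbouring carbons, an ether oxygen and a fused bicyclic unit with a ring carbonyl. The ether oxygen leads to a second benzene ring, and this ring holds C1, C3 and C8. From C3 a single bond runs to C10, a carbon of a five-membered ring in which nitrogen and oxygen sit side by side. That ring also holds C6 and C7, both bonded to C10.

What sort of motion is this? The step is a biaryl-type turn through the plane. You follow the five-membered ring as it swings about C3-C10, with the rest of the molecule carried along. OrbMol v2 (a neural network potential) supplied both geometries and energies. Which groups stand guard over the passage? Of the four atoms beside the axis, C8 bears a hydrogen, C1 bears a methyl group, C7 bears a methyl group and C6 bears a methyl group. Which atoms meet as the rings go by? In the flat form C1 lines up with C7, and C8 with C6.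

The drawing leaves two things open: how far does the ring swing, and how tight do the contacts get? Take the swing first. The twist about C3-C10 moves from about 50° through 3° at the top to about 60°. The torsion C1-C3-C10-C6 is 175° at the top. Now look at the frame around it. At the outset C3-C10 is 1.48 Å, at the top 1.50 Å, at the finish 1.48 Å. The angle C3-C10-C6 is 127° at the outset, 125° at the top and 128° at the finish. And the contacts? Where C1 passes C7, the nearest approach is H5···H2 at 2.02 Å. Where C8 passes C6, H8···H9 closes to 1.93 Å at the top.

All of these figures come from a single calculated path. The potential aims to copy ωB97M-V/def2-TZVPD. Now you can turn to the energies. What does the passage cost? Numbers mean gas-phase electronic energy, counted from the first minimum. The path climbs over a barrier of 12.6 kcal/mol. The barrier rests on a single starting conformer. And how does the finish compare with the outset? The end minus the start comes to 0.7 kcal/mol, and the two count as level. Only this passage was computed, not the one that brings C1 past C6.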